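`C[C:2](c1ccc(OC(=O)/C=C/c2cccc(F)c2)cc1)=[O:3].[RuH:1]<-1<-2<-3<-4<-56(<-[cH]7[cH]5[c]4(C(C)C)[cH]3[cH]1[c]27C)<-[NH2:4]CC[N]6S(C)(=O)=O`

The ring ligand, the carbon backbone of the chelate around Ru1 and the aryl ester on the ketone come through this step unchanged. A ruthenium hydride meets an aryl ketone, and the pair gives an alcohol and an amido complex: `C[C:2](c1ccc(OC(=O)/C=C/c2cccc(F)c2)cc1)=[O:3].[RuH:1]<-1<-2<-3<-4<-56(<-[cH]7[cH]5[c]4(C(C)C)[cH]3[cH]1[c]27C)<-[NH2:4]CC[N]6S(C)(=O)=O>>C[C@@H:2](c1ccc(OC(=O)/C=C/c2cccc(F)c2)cc1)[OH:3].[Ru:1]1<-2<-3<-4<-5<-6([NH:4]CC[N]1S(C)(=O)=O)<-[cH]1[c]6([cH]5[cH]4[c]2(C)[cH]31)C(C)C`

The change drawn is a transfer of two hydrogens, one from ruthenium and one from nitrogen, to a carbonyl group. Arrows in the drawing mark ligand atoms that lend electrons to the metal, and neighbouring carbons with arrows are held side-on as one unit. At the start Ru1 holds cymene and a mesylated ethylenediamine. Ru1 also carries H1, and N4, the amine arm of the chelate, carries H4. The ketone carbon C2 bears a methyl group and the aromatic ring, and O3 is its carbonyl oxygen. By the drawing, C2-H1 and O3-H4 form while Ru1-H1 and N4-H4 break. Energies and geometries are those of OrbMol v2 (a neural network potential). The drawing gives C2 one defined configuration in the alcohol. The two molecules lie together as a single complex at the start and at the end.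

The forecaster was given the drawing, the kind of step, the method and a note on the starting form, but no number. The forecaster reasoned that the electron-rich metal made H1 hydridic and N4-H4 acidic, and it pictured both reaching the carbonyl through a cyclic arrangement without the ketone attaching to the metal. It judged that the mesyl group tempered the hydride a little yet stabilised the amido nitrogen left behind, while the para acyloxy group made C2 somewhat more electrophilic and the aryl ring on C2 added a stabilising contact with the cymene. It took the start to be a hydrogen-bonded pre-complex, with N4-H4 already held to O3, and expected a small barrier, raised somewhat by gas-phase charge separation at the saddle point. It expected concerted but uneven motion, with the hydride leading, the proton lagging and O3 gaining its proton late, which left C2-H1 still long at the transition state and Ru1-H1 stretched only modestly. For the energy change it weighed the lost conjugation of the aryl ketone against the hydrogen-bonded alcohol and nitrogen donation to the unsaturated metal, and it judged that these roughly cancelled, leaving the step slightly uphill.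

The hydride still bridges metal and carbon at the saddle point, nearer to carbon, while the proton is on the move. C2-H1 measures 1.22 Å at the saddle, and Ru1-H1 measures 1.98 Å at the saddle point. O3-H4 is 1.33 Å at the saddle point, and N4-H4 is 1.17 Å at the saddle. The angle Ru1-H1-C2 measures 149° in the transition structure, and the angle N4-H4-O3 measures 169° in the transition state. Ru1-N4 is 2.09 Å at the saddle, and O3-C2 comes to 1.33 Å at the saddle. In the arrangement computed, the aromatic ring on C2 faces the ring ligand of Ru1. No bond lengths are given for the start and the end, as too few were checked.

OrbMol v2 approximates ωB97M-V/def2-TZVPD, and a small network taught at this level on similar steps corrected its electronic energies. Zero-point energy is left out of the electronic energies, while a hydrogen moves in this step. The measure is gas-phase electronic energy, from the starting form. The path crosses a saddle point 19.3 kcal/mol above the start. A single arrangement and conformer of the partners was followed, and a lower one may exist. A stop on the way, at an ion pair in which only the hydride has moved, is not ruled out by this method, and it would mean a second saddle point. The second minimum sits 6.8 kcal/mol above the first.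

Against the forecast, the forecast of 9.0 kcal/mol for the barrier came out 10.3 kcal/mol too low, and the guess for end minus start, 1.5 kcal/mol, turned out 5.3 kcal/mol too low. The guess for C2-H1 in the transition state, 1.60 Å, lay 0.38 Å too long, and on Ru1-H1 at the transition state the forecaster named 1.73 Å, which is 0.25 Å too short.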